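Read the drawing for what sits on the reacting carbons: `C[C:4](=[CH2:7])/[CH:3]=[CH:2]/Cl.N#C[C:5]#[CH:9]>>C[C:4]1=[CH:3][C@H:2](Cl)[C:5](C#N)=[CH:9][CH2:7]1`. The step drawn here, read from left to right, is a Diels-Alder reaction with an alkyne as the dienophile. The diene `[CH2:7]=[C:4](C)/[CH:3]=[CH:2]/Cl` has a backbone of four carbons, C7, C4, C3 and C2, with the double bonds C7-C4 and C3-C2 joined by the single bond C4-C3. One end of that backbone, C7, is a methylene end with two hydrogens. The opposite end, C2, carries one hydrogen and a chlorine atom, and the double bond C3-C2 is drawn with the chlorine and C4 on opposite sides. The inner atom C4 carries a methyl group, and its neighbour C3 carries one hydrogen. The alkyne `[CH:9]#[C:5]C#N` has C5 and C9 in its triple bond: C5 carries a cyano group and C9 carries one hydrogen. Two bonds form. C7-C9 joins the methylene end of the diene to the hydrogen-bearing carbon of the alkyne, and C2-C5 joins the chlorine-bearing carbon to the cyano-bearing carbon. Within the diene, C7-C4 and C3-C2 each drop to a single bond, and C4-C3 rises to a double bond. The triple bond C9-C5 becomes a double bond. The product `C[C:4]1=[CH:3][C@H:2](Cl)[C:5](C#N)=[CH:9][CH2:7]1` is a six-membered carbon ring with the chlorine and the cyano group on the neighbouring atoms C2 and C5. C2 now bears hydrogen and chlorine as a stereocentre, drawn with one configuration, and C7 is a ring methylene between C4 and C9. Both barriers are electronic energies in the gas phase, counted from the separated molecules, on geometries from B3LYP-D3(BJ)/def2-SVP. At B3LYP/def2-SVP this step's barrier is 19.9 kcal/mol, at B3LYP-D3(BJ)/def2-SVP 12.4 kcal/mol: a move by -7.5 kcal/mol. Of its class 78 steps are computed alike: for them that move has a median of -8.5 kcal/mol, and eight of ten lie between -9.8 kcal/mol and -7.3 kcal/mol: this step lies inside that span. In eight of ten or more of these steps the class's median, added to the barrier at B3LYP/def2-SVP, gave the barrier at B3LYP-D3(BJ)/def2-SVP to within 1.3 kcal/mol: on a next step of the class computed alike allow for that much. For this step too the sum came within the allowance: 11.4 kcal/mol, 1.0 kcal/mol from its barrier at B3LYP-D3(BJ)/def2-SVP. On the same geometries the more reliable ωB97M-V/def2-TZVP gives this step a barrier of 20.5 kcal/mol.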